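Two bonds are at stake in `C(N1C(/C(=C/[C:3](=O)[O-:8])c2ccccc12)=O)C1CCCC1.[CH3:2][Cl:4]>>[CH3:2][O:8][C:3](=O)/C=C1\c2ccccc2N(C1=O)CC1CCCC1.[Cl-:4]`: O8-C2 forms and C2-Cl4 breaks. In the reactants O8 carries the negative charge, on the carboxylate whose carbon is C3, and C2 is the methyl carbon of the chloromethane, bonded to Cl4. In the products O8 carries that methyl group as part of a methyl ester, and Cl4 is chloride with the negative charge. The rest of the substrate is a benzene ring fused to a five-membered ring, which holds a carbonyl group and a nitrogen bearing a cyclopentylmethyl group. None of that framework changes its bonds as drawn.

What happens here is a halide displacement at carbon by a carboxylate.

When I pick up a computed barrier, I want to know which barrier I am holding. How high is this one, what happens to the figure in another kind of energy, and where does the count begin?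

One convention comes before any figure: counting starts at the separate molecules, in gas-phase electronic energy, save where noted. A neural network potential named OrbMol v2 produced both geometries and energies.

For this step the saddle point stands at a 7.7 kcal/mol barrier, in electronic energy, above the isolated molecules. The barrier is that of one starting conformer.

Now the kind of energy. The treatment of low modes after Grimme gives each vibration an entropy between that of a harmonic oscillator and that of a free rotor, closer to the rotor the softer the vibration, while zero-point energy and enthalpy stay harmonic. On the scale of free energy (low modes after Grimme, at 298 K and 1 atm), the barrier from the isolated molecules stands 11.7 kcal/mol higher than in electronic energy. The same saddle point carries a 19.4 kcal/mol barrier, in free energy, above the separated molecules.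

Next, the zero of the count. Two partners can be counted as molecules apart, or as the pair once they have come together and found a minimum of their own. What does the second choice give? In electronic energy the same saddle point stands at a 17.8 kcal/mol barrier, in electronic energy, above the partners' complex. From the partners' complex the electronic barrier is 10.1 kcal/mol higher than from the separate molecules. In free energy the figure for the same pair is a 19.7 kcal/mol barrier, in free energy, above the two partners' complex. The potential imitates ωB97M-V/def2-TZVPD.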